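Look at the drawing with me and start with the groups around the reacting atoms: `CO[B:9](OC)[CH2:5][C:3](c1ccccc1Cl)=[O:7]>>CO[B:9](OC)[O:7][C:3](c1ccccc1Cl)=[CH2:5]`. What sits on the left-hand molecule? C5 is a methylene carbon with two neighbours besides its hydrogens, the boron atom B9 and the carbonyl carbon C3. B9 carries two methoxy groups, each joined to it through its oxygen, and C5 is its third partner. C3 carries the carbonyl oxygen O7 and a phenyl ring, and that ring has a chlorine on the carbon next to the point of attachment. Read along the reacting atoms and you get a chain of four: B9, C5, C3, O7, with boron at one end and oxygen at the other.

As drawn, from left to right, this step is a 1,3-shift of boron from carbon to oxygen in an alpha-boryl ketone.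

How many molecules take part? One on the left and one on the right, with the same atoms in each. So what does the right-hand side have that the left-hand side lacks? The B9-O7 bond forms, and B9 now bears three oxygen atoms: O7 and those of its two methoxy groups. B9-C5 breaks, and C5 is now a methylene end with its two hydrogens. C5-C3 rises to a double bond. C3-O7 drops to a single bond, and O7 now links C3 to boron. And the remaining groups? The chlorinated ring stays on C3, the methoxy groups stay on B9, and all of them keep their bonds as drawn. How high is the barrier to this change, and in which kind of energy?

B3LYP-D3(BJ)/def2-SVP, gas phase, for energies, geometries and harmonic frequencies alike; in this class one molecule passes through the saddle point, and both barriers count from the reactant at its lowest located minimum.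

Vibrations keep half a quantum each even at absolute zero: the zero-point energy; its change on the way to the saddle point goes into the barrier.

In electronic energy 26.5 kcal/mol, with zero-point energy 25.0 kcal/mol: this reaction's correction comes to -1.5 kcal/mol.

Four in five of 59 counted reactions of the class show a correction from -2.0 kcal/mol to -0.1 kcal/mol, median -0.8 kcal/mol.

For a further reaction of the class: its electronic barrier less 0.8 kcal/mol, margin 1.2 kcal/mol: enough in at least four of five counted reactions.

What the median correction gives here, 25.7 kcal/mol, misses the computed 25.0 kcal/mol by 0.7 kcal/mol: inside the margin.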